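`COc1cccc([SiH2:6][N:1](C)[C:7](C)=[O:2])c1`

Si6 sits on the amide nitrogen N1 and carries two hydrogens and one further group. With labels, the 3-methoxyphenyl member is `COc1cccc([SiH2:6][N:1](C)[C:7](C)=[O:2])c1` and the cyclopentyl member is `C[C:7](=[O:2])[N:1](C)[SiH2:6]C1CCCC1`. N1 also bears a methyl group and the carbon C7, and C7 holds a methyl group and the carbonyl oxygen O2.

What happens to these atoms? The reaction as drawn for the 3-methoxyphenyl member is `COc1cccc([SiH2:6][N:1](C)[C:7](C)=[O:2])c1>>COc1cccc([SiH2:6][O:2]/[C:7](C)=[N:1]/C)c1`, and the cyclopentyl member undergoes the same shift. Si6-O2 forms and Si6-N1 breaks. C7-O2 drops to a single bond and N1-C7 rises to a double bond. The one change between the members is the group on Si6, directly on an atom where one bond forms and one breaks.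

Which member should have the lower barrier? The forecaster pictured silicon in contact with both N1 and O2 at the transition state. The forecaster reasoned that the barrier would depend on how well the group on silicon would tolerate that expanded coordination. An aryl group should withdraw electrons and leave silicon more willing to accept oxygen, and the methoxy group in its meta position should change this only slightly. The cyclopentyl group should donate electrons to silicon and should also get in the way near the reacting centre. The forecaster concluded that the 3-methoxyphenyl member would have the lower barrier.

How high are the two barriers? What follows is electronic energy at ωB97M-V/def2-TZVP on geometries from B3LYP-D3(BJ)/def2-SVP in the gas phase, with each barrier counted from the minimum at the reactant end of the path, wherever nothing else is named. On the order of the two members, the blind forecast that the 3-methoxyphenyl member would have the lower barrier holds: the barrier in electronic energy above the minimum at the reactant end of the path at ωB97M-V/def2-TZVP//B3LYP-D3(BJ)/def2-SVP in the gas phase for the cyclopentyl member, 13.2 kcal/mol, is higher than that for the 3-methoxyphenyl member, 11.6 kcal/mol. The size of the gap comes next: the blind forecast of 2.5 kcal/mol for the gap by which the 3-methoxyphenyl member would lie below the other, both barriers taken in electronic energy above the minimum at the reactant end of the path at ωB97M-V/def2-TZVP//B3LYP-D3(BJ)/def2-SVP in the gas phase, came out 0.9 kcal/mol too large, which counts as a hit. In the calculation, the barrier in electronic energy above the minimum at the reactant end of the path at ωB97M-V/def2-TZVP//B3LYP-D3(BJ)/def2-SVP in the gas phase of the 3-methoxyphenyl member lies 1.6 kcal/mol below that of the cyclopentyl member.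

What do the two transition states look like? Bond orders are Wiberg bond orders in the IAO basis and charges are IAO charges, at B3LYP-D3(BJ)/def2-SVP. The group stands on Si6, and the bonds to ask about are the two at that atom, Si6-O2 and Si6-N1, then the charges around them. The two members are about the same in the Si6-O2 distance, the Si6-N1 distance, the charge on Si6, the charge on N1 and the charge on O2, all at the transition state. As for the position along the path, the transition state is central in both members.

Where does the step end? For the two silyl products, the reaction energy in electronic energy between the minima at the two ends of the path at ωB97M-V/def2-TZVP//B3LYP-D3(BJ)/def2-SVP in the gas phase for the 3-methoxyphenyl member, 3.7 kcal/mol, is lower than that for the cyclopentyl member, 4.8 kcal/mol.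

And at the level of the geometries? The 3-methoxyphenyl member has a 14.0 kcal/mol barrier in electronic energy above the minimum at the reactant end of the path at B3LYP-D3(BJ)/def2-SVP in the gas phase for the 3-methoxyphenyl member. The cyclopentyl member has a 15.4 kcal/mol barrier in electronic energy above the minimum at the reactant end of the path at B3LYP-D3(BJ)/def2-SVP in the gas phase for the cyclopentyl member.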